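Notes on this one, reading the drawing from the reacting atoms outward. In the nitrile sulfide `C[C:1]#[N+:6][S-:9]`, C1 carries a methyl group and is triply bonded to N6, which bears the formal plus charge, while S9 at the other end bears the formal minus charge. In the alkene `COC(=O)[C:4](SC)=[CH2:2]`, C4 carries a methyl ester group and a methylthio group, and its double bond runs to C2, a methylene end with two hydrogens and no substituent. The whole step as drawn: `C[C:1]#[N+:6][S-:9].COC(=O)[C:4](SC)=[CH2:2]>>COC(=O)[C@@:4]1(SC)[C:1](C)=[N:6][S:9][CH2:2]1`. The step drawn here, read from left to right, is a 1,3-dipolar cycloaddition of a nitrile sulfide to an alkene.

Two molecules stand on the left and one on the right. The product `COC(=O)[C@@:4]1(SC)[C:1](C)=[N:6][S:9][CH2:2]1` is a five-membered ring made of one sulfur, one nitrogen and three carbons. C1-C4 is one new bond, joining the nitrile carbon to the alkene carbon that bears both substituents. S9-C2 is the other new bond, joining the sulfur end of the nitrile sulfide to the methylene end of the alkene. No bond breaks outright in the drawing. C4-C2 drops to a single bond, and C1-N6, triple on the left, is drawn double in the ring. The formal charges on N6 and S9 are gone from the product, which is drawn neutral. C4 is a stereocentre in the product, drawn with one definite configuration.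

Throughout this class two molecules become one; the geometries, the harmonic frequencies and the energies all come from one level, B3LYP-D3(BJ)/def2-SVP in the gas phase; the two reaction energies told here are taken between the separate, relaxed molecules of the two sides, as the product side's energy less the reactant side's. This step's reaction energy: -42.1 kcal/mol in electronic energy, -38.6 kcal/mol with zero-point energy; the correction is +3.5 kcal/mol. Every vibration keeps some energy even at absolute zero, its zero-point energy; where two molecules join, part of their translation and rotation turns into new vibrations, which add to the product side's zero-point energy. Whatever the class, over 22,029 computed steps in which two molecules become one, the largest with 28 non-hydrogen atoms, the corrections have their median at +4.5 kcal/mol; +3.4 kcal/mol to +5.6 kcal/mol holds four in five; where no class is known, add 4.5 kcal/mol to the electronic reaction energy and keep a margin of 1.1 kcal/mol. That margin comes from the classes counted, most of them cycloadditions, and holds less often outside them. Narrowed to this class (792 counted steps) the median correction is +3.8 kcal/mol and four in five fall between +3.3 kcal/mol and +4.6 kcal/mol; this step's own correction lies inside that range. On a further step of the class the estimate of the reaction energy with zero-point energy is its electronic reaction energy plus 3.8 kcal/mol, give or take 0.8 kcal/mol, that range's farthest reach from its median; neither margin says how accurate a reaction energy is at this level: each measures the spread of the correction. The coarser rule, worked on this step, gives -37.6 kcal/mol where the calculation has -38.6 kcal/mol: 1.0 kcal/mol apart, inside the coarser rule's margin of 1.1 kcal/mol. With the class's median instead, -42.1 kcal/mol plus 3.8 kcal/mol makes -38.3 kcal/mol, 0.3 kcal/mol away from the computed -38.6 kcal/mol, inside the class's margin of 0.8 kcal/mol; the nearer estimate is the class's.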